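In `[CH3:6][OH:7].C[C:8](c1c(F)c(F)c(F)c(F)c1F)=[O:5]>>[CH2:6]=[O:7].C[C@H:8](c1c(F)c(F)c(F)c(F)c1F)[OH:5]`, the bonds to be made are H6-C8 and H7-O5, and the bonds to be broken are H6-C6 and O7-H7. As drawn, from left to right, this step is an uncatalysed transfer of two hydrogens from an alcohol to a carbonyl group. The alcohol is methanol, `[CH3:6][OH:7]`. Its carbon, C6, bears three hydrogens, among them H6, and is joined to O7 by a single bond; O7 bears H7. The other two hydrogens on C6 stay on C6 on both sides of the arrow. The carbonyl partner is the ketone `C[C:8](=[O:5])c1c(F)c(F)c(F)c(F)c1F`. Its carbonyl carbon, C8, carries a methyl group and a pentafluorophenyl ring, and it is joined to O5 by a double bond. That ring is a six-membered carbon ring in which five positions bear fluorine and the sixth is bonded to C8. In this ketone, neither C8 nor O5 carries a hydrogen. Both reacting molecules are neutral, and no formal charge appears on either side of the drawn reaction. H6 passes from C6 to C8, and H7 passes from O7 to O5. On the alcohol side, C6-O7 rises to a double bond; on the ketone side, C8-O5 drops to a single bond. The methyl group, the ring and its five fluorines keep their places in the drawn structures. What is new on the right is formaldehyde, `C=O`, and the secondary alcohol `C[C@@H:8]([OH:5])c1c(F)c(F)c(F)c(F)c1F`, whose C8 is a stereocentre with four different groups, drawn in one configuration. Barriers from the separated molecules, in electronic energy, in the gas phase, on geometries optimised at B3LYP-D3(BJ)/def2-SVP. From B3LYP/def2-SVP to B3LYP-D3(BJ)/def2-SVP this step's barrier goes from 28.2 kcal/mol to 23.5 kcal/mol: by -4.7 kcal/mol. The 92 steps of its class computed alike show -5.1 kcal/mol in the median for that change, eight of ten between -6.5 kcal/mol and -4.1 kcal/mol: this step lies inside that span. Add the class's median to a barrier at B3LYP/def2-SVP: in eight of ten or more of these steps the sum lay within 1.4 kcal/mol of the barrier at B3LYP-D3(BJ)/def2-SVP; on a next step of the class allow for as much. For this step too the sum came within the allowance: 23.1 kcal/mol, 0.4 kcal/mol from its barrier at B3LYP-D3(BJ)/def2-SVP; taken as it is, the barrier at B3LYP/def2-SVP misses that at B3LYP-D3(BJ)/def2-SVP by 4.7 kcal/mol; this step is itself among the 92 steps counted. On the same geometries the more reliable ωB97M-V/def2-TZVP gives this step a barrier of 32.2 kcal/mol.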